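Both paths start from the same two molecules, `[CH:6]#[N+:1][CH2-:4]` and `FC(F)(F)OC[C:7]#[CH:3]`. In the nitrogen-bearing molecule, C6 carries one hydrogen and C4 is a methylene end; both are bonded to N1, which is drawn with the formal positive charge, while C4 is drawn with the formal negative charge. In the other molecule, the triple bond runs between C7 and C3: C3 is the terminal carbon with its hydrogen, and C7 carries the side chain, a methylene group linked through oxygen to the trifluoromethyl group. Each end of the three-atom unit C6, N1, C4 has to bond to one end of that triple bond. Two bonds form on either path, both between carbons, and none breaks in the reaction as drawn. The product in either case is a five-membered ring with one nitrogen and a carbon-carbon double bond, and it keeps the side chain.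

The fork lies in the pairing of the ends. Path 2 is drawn as `[CH:6]#[N+:1][CH2-:4].FC(F)(F)OC[C:7]#[CH:3]>>FC(F)(F)OC[C:7]1=[CH:3][CH2:4][N:1]=[CH:6]1`: C6-C7 forms and C4-C3 forms, giving `FC(F)(F)OCC1=CCN=C1`. Path 1 is drawn as `[CH:6]#[N+:1][CH2-:4].FC(F)(F)OC[C:7]#[CH:3]>>FC(F)(F)OC[C:7]1=[CH:3][CH:6]=[N:1][CH2:4]1`: C6-C3 forms and C4-C7 forms, giving `FC(F)(F)OC[C:7]1=[CH:3][CH:6]=[N:1][CH2:4]1`. In the ring of path 2, C7 stands next to C6 and C3 next to C4; in the ring of path 1, C7 stands next to C4 and C3 next to C6.

Several things are open. How long are the new bonds at each transition state? How high is each barrier, and how far apart are the two? And what distinguishes the two transition states beyond their bond lengths?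

Where the discussion turns to charges and progress, bond orders are Wiberg bond orders in the IAO basis and charges are IAO charges, at B3LYP-D3(BJ)/def2-SVP. The pair C6-C7 and C4-C3 belongs to path 2, where C4-C3 at the transition state of path 2, 2.41 Å, is shorter than C6-C7, 2.49 Å. The pair C6-C3 and C4-C7 belongs to path 1, where C4-C7 at the transition state of path 1, 2.58 Å, is longer than C6-C3, 2.39 Å. As for progress, C6-C3 and C4-C7 are about equally far along at the transition state of path 1. As for position along the path, the transition state is early in both paths.

The next question is the height of the two barriers. For these, unless something else is named, an energy here is an electronic energy at ωB97M-V/def2-TZVP on geometries from B3LYP-D3(BJ)/def2-SVP in the gas phase, and a barrier is counted from the separated molecules. In the calculation, going from path 2 to path 1 raises the barrier in electronic energy above the separated molecules at ωB97M-V/def2-TZVP//B3LYP-D3(BJ)/def2-SVP in the gas phase by 1.2 kcal/mol, from 5.2 kcal/mol to 6.4 kcal/mol. With both barriers in place, path 2 is favoured over path 1, of the paths computed. For comparison, the barrier in electronic energy above the separated molecules at B3LYP-D3(BJ)/def2-SVP in the gas phase on path 2, 2.9 kcal/mol, and that on path 1, 3.9 kcal/mol, are about the same. Each path ends in its own product, and the reaction energy in electronic energy between the separate, relaxed molecules of the two sides at ωB97M-V/def2-TZVP//B3LYP-D3(BJ)/def2-SVP in the gas phase on path 2, -97.6 kcal/mol, and that on path 1, -98.2 kcal/mol, are about the same.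

That leaves the charges at the two transition states. For the methylene end, the charge on C4 at the transition state of path 1, -0.25 e, is more negative than that at the transition state of path 2, -0.21 e. For the hydrogen-bearing carbon at the other end of the unit, the charge on C6 at the transition state of path 2, -0.14 e, is more negative than that at the transition state of path 1, -0.10 e. On the two carbons of the triple bond, path 2 shows a charge of -0.05 e on C7 at the transition state of path 2 and a charge of -0.24 e on C3. Path 1 shows a charge of -0.10 e on C7 at the transition state of path 1 and a charge of -0.20 e on C3. Does the charge on C6 at the transition state go along with the barrier in this pair?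

In this pair the lower barrier in electronic energy above the separated molecules at ωB97M-V/def2-TZVP//B3LYP-D3(BJ)/def2-SVP in the gas phase goes with the more negative charge on C6 at the transition state.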